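A: Read the groups in `C[Si](C)(C)C/[C:8](=[N:2]\C)[O:6][C:3](C)=O>>C[Si](C)(C)C[C:8]([N:2](C)[C:3](C)=O)=[O:6]`. C8 carries a trimethylsilylmethyl group. N2 carries a methyl group and is double-bonded to C8. O6 links C8 to C3, the carbon of an acetyl group.

B: Which bonds have to change?

A: N2-C3 forms and O6-C3 breaks, while C8-O6 rises to a double bond and C8-N2 drops to a single bond.

A: As drawn, from left to right, this step is a Mumm rearrangement.

B: What would one expect from the structures alone?

A: The forecaster pictured C3 bridging N2 and O6 in one concerted move. It reasoned that the angles at C3 and C8 would be pinched. It judged that this geometric penalty would outweigh the reasonable nucleophilicity of the nitrogen.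

B: And the energy of the whole step?

A: The forecaster argued that an imidate ester would become an imide. It expected two carbonyls on one nitrogen to be clearly more stable than one carbonyl plus an imine-ester combination, so the step should run distinctly downhill.

B: How is a barrier counted here?

A: Barriers are counted from the reactant at its lowest located minimum; unless something else is named they are given in electronic energy, in the gas phase, at ωB97M-V/def2-TZVP//B3LYP-D3(BJ)/def2-SVP.

B: How high is this one?

A: The calculation gives an 18.7 kcal/mol barrier in electronic energy above the reactant at its lowest located minimum at ωB97M-V/def2-TZVP//B3LYP-D3(BJ)/def2-SVP in the gas phase. The blind forecast of 30.0 kcal/mol for the barrier in electronic energy above the reactant at its lowest located minimum at ωB97M-V/def2-TZVP//B3LYP-D3(BJ)/def2-SVP in the gas phase came out 11.3 kcal/mol too high.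

B: What happens if the method changes and the geometries stay?

A: Keeping the structures of the saddle point and of the minima on both sides as B3LYP-D3(BJ)/def2-SVP gave them, the barrier in electronic energy above the reactant at its lowest located minimum in the gas phase is 17.7 kcal/mol at B3LYP-D3(BJ)/def2-SVP, 16.4 kcal/mol at PBE0-D3(BJ)/def2-SVP, 18.6 kcal/mol at ωB97X-D/def2-SVP, 18.9 kcal/mol at ωB97X-D/def2-TZVP and 18.7 kcal/mol at ωB97M-V/def2-TZVP.

B: Take the shifts one at a time.

A: Set against B3LYP-D3(BJ)/def2-SVP, PBE0-D3(BJ)/def2-SVP//B3LYP-D3(BJ)/def2-SVP lowers the barrier, counted from the reactant at its lowest located minimum, by 1.3 kcal/mol, both in electronic energy in the gas phase. Next, set against B3LYP-D3(BJ)/def2-SVP, ωB97X-D/def2-SVP//B3LYP-D3(BJ)/def2-SVP moves the barrier, counted from the reactant at its lowest located minimum, by 0.9 kcal/mol, which counts as about the same, both in electronic energy in the gas phase. The third comparison is this: set against B3LYP-D3(BJ)/def2-SVP, ωB97X-D/def2-TZVP//B3LYP-D3(BJ)/def2-SVP raises the barrier, counted from the reactant at its lowest located minimum, by 1.2 kcal/mol, both in electronic energy in the gas phase.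

B: Where does the step lead?

A: It ends at the imide `CC(=O)N(C)C(=O)C[Si](C)(C)C`, with a reaction energy of -15.6 kcal/mol in electronic energy between the minima at the two ends of the path at ωB97M-V/def2-TZVP//B3LYP-D3(BJ)/def2-SVP in the gas phase.

B: And with the method that made the geometries?

A: That method yields a reaction energy of -17.6 kcal/mol in electronic energy between the minima at the two ends of the path at B3LYP-D3(BJ)/def2-SVP in the gas phase.

B: And for the two molecules apart?

A: Here the calculation has a reaction energy of -16.8 kcal/mol in electronic energy between the separate, relaxed molecules of the two sides at ωB97M-V/def2-TZVP//B3LYP-D3(BJ)/def2-SVP in the gas phase. As to the energy of the whole step, the blind forecast of -17.0 kcal/mol for the reaction energy in electronic energy between the separate, relaxed molecules of the two sides at ωB97M-V/def2-TZVP//B3LYP-D3(BJ)/def2-SVP in the gas phase came out 0.2 kcal/mol too low, which counts as a hit.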